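On seeing the structures, the forecaster thought of a cycloaddition in which a three-atom unit closes onto a carbon-carbon double bond. What do the drawings themselves say? As to names, partner A is `N#C[C:4]#[N+:8][O-:7]`, which bears C4, O7 and N8, and partner B is `CC(=O)O[C:1]1=[CH:3]CCC1`, which bears C1 and C3. In partner A the atom C4 carries a cyano group and O7 carries the negative formal charge. In partner B the atom C1 carries the acetoxy group and C3 carries a hydrogen, and both belong to a five-membered carbon ring. In the product C4-C1 and O7-C3 are new bonds, so a second five-membered ring stands fused to the carbon ring.

How high should the barrier be? The forecaster reasoned that the cyano group would make C4 the electrophilic end of the three-atom unit. It reasoned that the acetoxy oxygen would push electron density toward C3. The electronically better pairing, in the forecaster's view, would join C4 to C3, so the pairing asked about was expected to cost something extra. The forecaster also expected the approach to the fully substituted C1 to be the harder one. Both partners were still expected to be reactive, so the barrier should stay within easy reach.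

What of the geometry? The forecaster expected the carbon-carbon contact to be the tighter one, and it expected the oxygen-carbon contact to be somewhat longer. The forecaster assumed that neither partner would need much distortion, and it guessed that the transition state would be central.

What has to be known before anything else is where the atoms stand at the saddle point, whose reacting atoms form a ring of five. The optimised structure has C4-C1 measuring 2.24 Å at the transition state. On that carbon-carbon distance, the forecast of 2.22 Å for C4-C1 was 0.02 Å too short, which counts as a hit. The other contact appears with O7-C3 measuring 2.36 Å. The forecast of 2.32 Å for O7-C3 was 0.04 Å too short, which counts as a hit. For scale, the finished ring has C4-C1 measuring 1.52 Å at the product end of the path and O7-C3 measuring 1.46 Å.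

Distances alone do not tell how much bonding there is. A word on the measures: the charges are IAO charges and the bond orders are of Wiberg's kind, in the IAO basis, at B3LYP-D3(BJ)/def2-SVP. By these measures the calculation finds a C4-C1 bond order of 0.27 at the transition state and an O7-C3 bond order of 0.21. Which way has charge moved between the molecules? In the computed structure partner A has taken up 0.14 e of charge at the transition state.

What does it cost to bend each molecule into shape? The convention comes before the energies: barriers are counted from the complex of the two partners; unless something else is named they are given in electronic energy, in the gas phase, at ωB97M-V/def2-TZVP//B3LYP-D3(BJ)/def2-SVP. For the bookkeeping of distortion and interaction, the 21.9 kcal/mol of electronic energy to distort partner A, the 6.1 kcal/mol of electronic energy to distort partner B and the electronic interaction energy of -19.1 kcal/mol between them add up to the barrier of 8.9 kcal/mol in electronic energy above the separated molecules at B3LYP-D3(BJ)/def2-SVP in the gas phase. At this level, partner A needs more distortion than the forecaster assumed.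

And the height of the climb from the complex? Here the computation yields a barrier of 18.8 kcal/mol in electronic energy above the complex of the two partners at ωB97M-V/def2-TZVP//B3LYP-D3(BJ)/def2-SVP in the gas phase. Against this number, the blind forecast of 13.5 kcal/mol for the barrier in electronic energy above the complex of the two partners at ωB97M-V/def2-TZVP//B3LYP-D3(BJ)/def2-SVP in the gas phase was 5.3 kcal/mol too low.

The remaining question is where along the path the saddle point lies. In terms of bond order, the two forming bonds have made 25% of their change in bond order on average at the transition state. Regarding its position, the blind forecast that the transition state would be central does not hold: the transition state is early.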